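The bonds to be made and broken can be read from the labelled reaction `C[c:7]1[n:3][cH:6][cH:1][n:11][n:9]1.O=C/[CH:2]=[CH:4]/C(F)(F)F>>C[C@@:7]12[N:3]=[CH:6][C@@H:1]([N:11]=[N:9]1)[C@H:4](C(F)(F)F)[C@H:2]2C=O`. Two bonds form, C7-C2 and C1-C4, and no bond is lost outright: every other change in this step is a change of bond order. The triazine `C[c:7]1[n:3][cH:6][cH:1][n:11][n:9]1` is a six-membered ring of three carbon atoms and three nitrogen atoms, and its atoms run C7, N3, C6, C1, N11, N9 and back to C7. C7 bears the methyl group and stands between N3 and N9, while C6 and C1 each carry one hydrogen atom. C7 and C1 are linked by two paths of three bonds each, one through N3 and C6, the other through N9 and N11. The other partner, `O=C/[CH:2]=[CH:4]/C(F)(F)F`, is an alkene in which C2 bears the formyl group and C4 bears the trifluoromethyl group. The drawn product pairs C2 with C7 and C4 with C1, so the formyl-bearing carbon ends up on the methyl-bearing ring carbon. C2-C4 drops to a single bond. In the ring, C7-N3, C7-N9, N11-C1 and C6-C1 each drop to a single bond, and N9-N11 and N3-C6 each rise to a double bond. C7 now has four neighbours: the methyl group, N3, N9 and C2. C1 also has four: its hydrogen atom, C6, N11 and C4. The product `C[C@@:7]12[N:3]=[CH:6][C@@H:1]([N:11]=[N:9]1)[C@H:4](C(F)(F)F)[C@H:2]2C=O` is bicyclic, with C7 and C1 as bridgeheads and three two-atom bridges between them: N3 and C6, N9 and N11, C2 and C4. Each pair of bridges closes a six-membered ring. All atoms of both partners stay in this product, and no fragment leaves in this step. How high is the barrier to this cycloaddition? Energies are electronic, at B3LYP-D3(BJ)/def2-SVP; the barrier is counted from the complex of the two partners; each number in a solvent rests on single points at the gas-phase geometries and is set against the gas phase; 0.5 kcal/mol or less counts as about the same. The calculation gives the step a barrier of 23.3 kcal/mol in the gas phase. In the conductor-like model acetonitrile lowers the barrier by 0.3 kcal/mol and toluene lowers it by 0.2 kcal/mol: both count as about the same as in the gas phase. In SMD acetonitrile raises the barrier by 0.5 kcal/mol and toluene raises it by 0.9 kcal/mol: the first counts as about the same as in the gas phase. The two continuum models part most for toluene: SMD gives a barrier 1.1 kcal/mol higher than the conductor-like model. By charge is meant the IAO charge. The labelled atoms are, as drawn, the six ring atoms C7, N3, C6, C1, N11 and N9 of the triazine and the two alkene carbons C2 and C4; at them C7-C2 and C1-C4 form, C2-C4, C7-N3, C7-N9, N11-C1 and C6-C1 drop to single bonds, and N9-N11 and N3-C6 rise to double bonds. Signs aside, the labelled atoms bear about as much charge at the transition state as at the reactant end of the path. Take 100 steps computed alike whose labelled atoms bear about as much charge, signs aside, at the transition state: acetonitrile in the conductor-like model lowers the barrier in 48 of them, leaves it about the same in 35 and raises it in 17; this step is among the 35 with about the same barrier; in SMD acetonitrile leaves this step's barrier about the same.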